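Two small molecules stand at the reactant end of the path: `[H]/N=C(/C)O` and `C=COC`. The step as drawn, with the reacting atoms labelled, is `[H]/N=[C:4](/C)[OH:8].C=[CH:3][O:1]C>>[H]/N=[C:4](/C)[O:1]C.C=[CH:3][OH:8]`. In the partner with the nitrogen, C4 carries a methyl group, a doubly bonded nitrogen and the hydroxyl oxygen O8. In the other partner, C3 is the inner carbon of a vinyl group and carries O1, and O1 in turn carries a methyl group. Read across the arrow and the two oxygens have traded carbons: O8 moves from C4 to C3, and O1 moves from C3 to C4. The methyl group stays on O1, the hydrogen stays on O8, and the nitrogen and the vinyl double bond stay as drawn. C3-O8 forms and O1-C4 forms, while C3-O1 breaks and C4-O8 breaks. The reacting atoms C3, O1, C4 and O8 form a ring of four atoms at the transition state.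

For the numbers that come, energies are given in electronic energy at B3LYP-D3(BJ)/def2-SVP in the gas phase, unless something else is named, and a barrier is counted from the complex of the two partners. Likewise, by bond order is meant the Wiberg bond order in the IAO basis.

Look at O8 and C3, then at O1 and C4, the pairs that have to join. 2% into the stretch of the path in which the bonds change, the electronic energy at B3LYP-D3(BJ)/def2-SVP in the gas phase stands at 37.0 kcal/mol above the complex of the two partners; C3-O8 is 2.10 Å long (bond order 0.07), O1-C4 is 2.35 Å long (0.04), C3-O1 is 1.39 Å long (1.03), C4-O8 is 1.38 Å long (0.98).

Where, on the way of O8 from C4 to C3, does the transition state lie? The transition state comes at 38% of the stretch of the path in which the bonds change. How high does the path stand there? Computed, the climb to the ring of C3, O1, C4 and O8 comes out as an 89.9 kcal/mol barrier in electronic energy above the complex of the two partners at B3LYP-D3(BJ)/def2-SVP in the gas phase. Beside it, for the same arrangement of these atoms, stands a 92.1 kcal/mol barrier in electronic energy above the complex of the two partners at ωB97M-V/def2-TZVP//B3LYP-D3(BJ)/def2-SVP in the gas phase.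

Do C3-O8, O1-C4, C3-O1 and C4-O8 change together or one after the other? Along the path O1-C4 lags behind C3-O8, and along the path O1-C4 lags behind C3-O1. Along the path the bonds change in one stage. Bond by bond, where on the stretch is the midpoint of each change? C3-O8 reaches half of its change at 31% of the stretch of the path in which the bonds change, and C3-O1 reaches half of its change at 33% of that stretch. C4-O8 reaches half of its change at 49% of that stretch, and O1-C4 reaches half of its change at 62% of that stretch.

How far have the four bond changes come at the transition state? Judged by how far the bond changes have come at the transition state, 44% on average (under 40% early, over 60% late), the transition state is central; the per cent of the stretch says where it lies on the way, which is another measure. Which bonds stand ahead of O1-C4 there? C3-O8 is further along than O1-C4 at the transition state, and C3-O1 is further along than O1-C4 at the transition state. At the transition state, O1-C4 is less advanced than C4-O8.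

Now look at C3-O1 and C4-O8, the two bonds that break. 99% into the stretch of the path in which the bonds change, the electronic energy at B3LYP-D3(BJ)/def2-SVP in the gas phase stands at 23.5 kcal/mol above the complex of the two partners; C3-O8 is 1.37 Å long (bond order 1.03), O1-C4 is 1.38 Å long (1.01), C3-O1 is 2.50 Å long (0.02), C4-O8 is 2.29 Å long (0.03). At 99% of that stretch the path is not yet at its end: the energy there lies 28.8 kcal/mol above the minimum at the product end of the path. The calculation gives a reaction energy of -5.3 kcal/mol in electronic energy between the minima at the two ends of the path at B3LYP-D3(BJ)/def2-SVP in the gas phase.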